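`CCC(=O)[C:9]1=[CH:5][C@H:1]([SiH3:6])[CH:3]=[CH:7]1`

At the reactant end of the path the molecule is a five-membered carbon ring, and the ring atoms run C1, C5, C9, C7, C3 and back to C1. Four of these five atoms carry ring double bonds: C9 is double-bonded to C5 and C3 to C7, while the single bond C7-C9 joins the two. C1 is the one ring atom outside both double bonds. It carries a hydrogen and the silyl group, held through Si6-C1. C9 carries a propanoyl group, the only other substituent on the ring. C3, the direct neighbour of C1 in the ring, carries a hydrogen and nothing else.

The reaction as drawn is `CCC(=O)[C:9]1=[CH:5][C@H:1]([SiH3:6])[CH:3]=[CH:7]1>>CCC(=O)[C:9]1=[CH:7][C@@H:3]([SiH3:6])[CH:1]=[CH:5]1`. The step drawn here, read from left to right, is a [1,5]-sigmatropic shift of a silyl group around a cyclopentadiene ring.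

Reading the two sides atom by atom, Si6-C3 forms and Si6-C1 breaks: one new bond to silicon, one lost. Four ring bonds are drawn differently as well: C1-C5 rises to a double bond, C7-C9 rises to a double bond, C3-C7 drops to a single bond and C9-C5 drops to a single bond. On the right-hand side C3 is therefore the ring atom outside both double bonds, and the propanoyl group remains on C9.

The drawing leaves open what the path looks like. Where along the path does the transition state lie, and how high does it stand above the reactant end? What do the two silicon contacts look like at that point? In how many stages do the bonds change? How do the two ends of the path compare in energy?

Following these questions needs two conventions. Energies are given in electronic energy at B3LYP-D3(BJ)/def2-SVP in the gas phase, unless something else is named, and a barrier is counted from the minimum at the reactant end of the path. Charges are IAO charges and bond orders are Wiberg bond orders in the IAO basis.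

The place to watch is Si6 between its two ring neighbours, C1 and C3, each contact with its length and its bond order. In the calculation, at 26% of the stretch of the path in which the bonds change the electronic energy at B3LYP-D3(BJ)/def2-SVP in the gas phase is 7.9 kcal/mol above the minimum at the reactant end of the path, with Si6-C3 at 2.38 Å (bond order 0.16), Si6-C1 at 2.00 Å (0.68).

The next thing to look at is the top of the climb. The transition state lies at 50% of the stretch of the path in which the bonds change, and judged by how far the bond changes have come, the transition state is central. The climb to that saddle point comes out as a barrier of 13.3 kcal/mol in electronic energy above the minimum at the reactant end of the path at B3LYP-D3(BJ)/def2-SVP in the gas phase. Beside it stands a barrier of 11.8 kcal/mol in electronic energy above the minimum at the reactant end of the path at ωB97M-V/def2-TZVP//B3LYP-D3(BJ)/def2-SVP in the gas phase.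

The two silicon contacts are the thing to read at this saddle point. At 50% of the stretch of the path in which the bonds change the electronic energy at B3LYP-D3(BJ)/def2-SVP in the gas phase is 13.3 kcal/mol above the minimum at the reactant end of the path, with Si6-C3 at 2.16 Å (bond order 0.42), Si6-C1 at 2.16 Å (0.42). As for the stages, along the path the bonds change in one stage.

The last point to inspect lies beyond the saddle point. The same two silicon contacts are read there once more. At 99% of the stretch of the path in which the bonds change the electronic energy at B3LYP-D3(BJ)/def2-SVP in the gas phase is 1.7 kcal/mol above the minimum at the reactant end of the path, with Si6-C3 at 1.94 Å (bond order 0.76), Si6-C1 at 2.58 Å (0.07). The point at 99% of that stretch is not the path's end: its energy stands 2.4 kcal/mol above the minimum at the product end of the path. The step has a reaction energy in electronic energy between the minima at the two ends of the path at B3LYP-D3(BJ)/def2-SVP in the gas phase that comes to -0.7 kcal/mol.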